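`Fc1ccccc1[C:9]#[N+:4][S-:1].c1coc([C:2]#[CH:7])c1>>Fc1ccccc1-[c:9]1[n:4][s:1][cH:7][c:2]1-c1ccco1`

`COC(=O)C[C:9]#[N+:4][S-:1].c1coc([C:2]#[CH:7])c1>>COC(=O)C[c:9]1[n:4][s:1][cH:7][c:2]1-c1ccco1`

The two reactions drawn here belong to one class: read from left to right, each is a 1,3-dipolar cycloaddition of a nitrile sulfide to an alkyne.

Same in both: the alkyne, a furan ring with an ethynyl group on the carbon next to the ring oxygen. Its inner alkyne carbon, C2, carries the furan, and its terminal carbon, C7, carries the alkyne hydrogen. Also the same: the reacting end of the nitrile sulfide, a chain of C9, N4 and S1, with C9 triple-bonded to N4, a formal plus charge on N4 and a formal minus charge on S1. Two bonds form in both reactions: C9-C2 and S1-C7. Nothing drawn breaks. C9-N4 and C2-C7 are triple bonds on the left and ring bonds on the right, and the nitrogen-sulfur bond stays in place.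

The one change is the group on C9. In the 2-fluorophenyl member, C9 carries a benzene ring with fluorine on the ring carbon next to the one joined to C9. In the (methoxycarbonyl)methyl member, C9 carries a methylene carbon bonded to the carbonyl carbon of a methyl ester. Either way, the varied group sits directly on C9, an atom that gains a bond.

Products: two neutral isothiazoles, each a five-membered ring of S1, N4, C9, C2 and C7. C9 holds the varied group, C2 the furan and C7 the hydrogen.

At 1.0 kcal/mol or less a gap counts as too close to call; both members' barriers are counted from the separated molecules; both media use one set of geometries, optimised in the gas phase; the numbers compared are electronic energies at B3LYP-D3(BJ)/def2-SVP.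

The barriers in the gas phase are 5.8 kcal/mol for the 2-fluorophenyl member and 2.1 kcal/mol for the (methoxycarbonyl)methyl member; between the two lies a gap of 3.7 kcal/mol, the (methoxycarbonyl)methyl member being the lower.

In a conductor-like polarizable continuum model of toluene, the 2-fluorophenyl member has a barrier of 7.1 kcal/mol and the (methoxycarbonyl)methyl member one of 4.6 kcal/mol, a gap of 2.5 kcal/mol with the (methoxycarbonyl)methyl member as the lower.

Going from the gas phase to the conductor-like model of toluene, the barrier of the 2-fluorophenyl member moves by +1.3 kcal/mol, that of the (methoxycarbonyl)methyl member by +2.5 kcal/mol; the gap, the (methoxycarbonyl)methyl member's barrier less the 2-fluorophenyl member's, goes from -3.7 kcal/mol to -2.5 kcal/mol: a move of 1.2 kcal/mol.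

With 383 pairs of 291 reactions of this class counted, a barrier's move has a median size of 1.2 kcal/mol, a gap's move one of 0.1 kcal/mol, and eight of ten gaps move by no more than 0.3 kcal/mol; 134 of the pairs have a gap that is called in the gas phase: in the conductor-like model of toluene the order is kept in 121 of these, turned round in none and too close to call in 13; the class's count takes in this pair too.

Should a further pair of this class come up, the gap in the conductor-like model of toluene is estimated as the gap in the gas phase, plus or minus 0.3 kcal/mol in eight cases of ten; a single barrier is another matter: its median move, 1.2 kcal/mol, is at least twice the gap's, 0.1 kcal/mol; none of these numbers says how accurate the continuum model is.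

Worked on this pair: a move of 1.2 kcal/mol, beyond the allowance of 0.3 kcal/mol; and the order stands: the lower barrier is the (methoxycarbonyl)methyl member's in the gas phase and in the conductor-like model of toluene.

How often such an estimate holds was counted on some computed cases of the class; for further cases it may hold less often.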